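`COc1ccc2c(c1)CC[C@H](c1ccccc1OC)[C:5]2=[O:4].[FeH2:9]<-1<-2(<-[NH:7](CC[P:2]1(C(C)C)C(C)C)CC[P:1]2(C(C)C)C(C)C)<-[C-]#[O+]`

On both sides of this step H9a stays on Fe9, and the ketone keeps its methoxy groups and its fused rings. The step reads as follows: `COc1ccc2c(c1)CC[C@H](c1ccccc1OC)[C:5]2=[O:4].[FeH2:9]<-1<-2(<-[NH:7](CC[P:2]1(C(C)C)C(C)C)CC[P:1]2(C(C)C)C(C)C)<-[C-]#[O+]>>COc1ccc2c(c1)CC[C@H](c1ccccc1OC)[C@@H:5]2[O-:4].[FeH+:9]<-1<-2(<-[C-]#[O+])<-[P:1](C(C)C)(C(C)C)CC[NH:7]1CC[P:2]2(C(C)C)C(C)C`. The energies and coordinates were computed with the neural network potential OrbMol v2. At the start the two molecules form a single complex. In the starting complex Fe9 holds carbon monoxide and an amine pincer with two diisopropylphosphino arms. H9a and H9b also sit on Fe9 as hydrides. By the drawing, C5-H9b forms while Fe9-H9b breaks. The change drawn is a hydride transfer from iron to a carbonyl carbon, which gives an ion pair. All three points were computed with paired spins, as a singlet.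

The forecaster was given the drawing, the kind of step, the method and a note on the starting form, but no number. The forecaster reasoned that the hydrides H9a and H9b pushed hard on each other across the metal, which left H9b unusually ready to depart without the ketone ever touching Fe9. It judged that the carbon monoxide drew some density away yet helped carry the forming cation, along with the electron-rich phosphine arms, whose isopropyl groups crowded the approach modestly. It expected N7-H7 to donate a hydrogen bond to O4, polarising the carbonyl and then holding the developing alkoxide, and it reasoned that this contact repaid much of the cost of separating charge in the gas phase. It judged C5 a weakened electrophile, conjugated with a ring carrying an electron-donating methoxy group, and reasoned that reduction gave up that conjugation. It weighed the hindrance from the neighbouring ortho-methoxyphenyl group against slight help from its oxygen, and it settled on a moderate barrier and a mildly uphill step, with the alkoxide left off the metal. It reasoned that an uphill step put the saddle point somewhat late, with Fe9-H9b well stretched and C5-H9b already closing.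

OrbMol v2 imitates ωB97M-V/def2-TZVPD; a small network trained at that level on like steps corrected the electronic energies. Zero-point energy is left out of the electronic energies, and a hydrogen moves in this step. Values are gas-phase electronic energy, counted from the starting form. The calculation found a saddle point 15.3 kcal/mol above the start. Only one starting conformer and arrangement of the partners was followed. On the barrier the forecaster offered 12.0 kcal/mol, which is 3.3 kcal/mol too low. The step ends 13.7 kcal/mol above its start. The forecast of 6.0 kcal/mol for end minus start came out 7.7 kcal/mol too low. In one direction, forward or back, the barrier lies near the method's error. C5-H9b measures 1.55 Å at the top of the barrier. For C5-H9b in the transition structure the guess, 1.55 Å, equals what was computed. Fe9-H9b is 1.70 Å at the top of the barrier. The forecast of 1.72 Å for Fe9-H9b at the transition state turned out 0.02 Å too long. O4···H7 comes to 1.68 Å at the top of the barrier, and N7-H7 is 1.04 Å at the top of the barrier. At the top of the barrier O4-C5 reads 1.26 Å, and Fe9-H9a is 1.53 Å at the top of the barrier. Fe9-N7 is 2.06 Å at the top of the barrier, and Fe9-P2 is 2.22 Å at the top of the barrier. At the top of the barrier Fe9-P1 reads 2.21 Å. At the end H7 is still on N7 and holds O4, and the two ions lie together as a pair. At the end H9b still bridges to Fe9, although the drawing gives no bond. Bond lengths at the start and the end are left out, as too few were checked.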